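Begin with the drawing: `C(c1cc2S(CC[C:2](c2cc1C)=[CH2:1])(=O)=O)(=O)N=C(N)N.C1CCCC[CH:7]1>>c1c(C(N=C(N)N)=O)c(C)cc2[C:2]([CH2:1][CH:7]3CCCCC3)CCS(c21)(=O)=O`. What stands on the reacting atoms? C2 is a ring carbon of the substrate, bonded to the benzene ring and to a ring methylene group, and doubly bonded to C1. C1 is a methylene end and carries only its two hydrogens. The sulfone group lies in the same six-membered ring as C2, two methylene groups away from it. The methyl group and the carbonyl side chain stand on the benzene ring. In the cyclohexyl radical, C7 carries one hydrogen and has two ring methylene neighbours.

The change drawn is an addition of a carbon radical at the methylene end of a vinyl arene.

What has to change? C1-C7 forms, and C1-C2 becomes single. Nothing breaks as drawn. In the product the radical centre is drawn on C2.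

A sceptic then wants lengths. How far apart are C1 and C7 in the transition state, and how much has C1-C2 stretched there? The double bond of the substrate appears with C1-C2 measuring 1.33 Å at the reactant end of the path. Next comes C1-C7 measuring 2.39 Å in the transition state, beside a C1-C2 distance of 1.36 Å at the transition state. The product has C1-C7 measuring 1.55 Å at the product end and C1-C2 measuring 1.50 Å at the product end.

How high is the barrier, and where does the step end? For the energies, gas-phase electronic energy is meant, measured from the complex of both partners. Energies and coordinates come from OrbMol v2, which is a neural network potential. The calculation yields a 6.3 kcal/mol barrier for this addition. The step comes with a reaction energy that comes to -31.6 kcal/mol from the first minimum to the last. Only one starting conformer and arrangement of the partners was followed. The potential approximates ωB97M-V in def2-TZVPD.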